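`C[C:2](=[O:1])[CH:6]=[C:4]=[O:8].FC(F)(F)/[N:10]=[CH:5]/c1ccccc1>>C[C:2]1=[CH:6][C:4](=[O:8])[N:10](C(F)(F)F)[C@H:5](c2ccccc2)[O:1]1`

`Cl[C:2]([CH:6]=[C:4]=[O:8])=[O:1].FC(F)(F)/[N:10]=[CH:5]/c1ccccc1>>FC(F)(F)[N:10]1[C:4](=[O:8])[CH:6]=[C:2](Cl)[O:1][C@H:5]1c1ccccc1`

One class holds both reactions shown: taken from left to right as drawn, either one is a [4+2] cycloaddition of an alpha-oxoketene with an imine to a 2,3-dihydro-1,3-oxazin-4-one.

The single change between the two reactions is the group on C2: the methyl member has a methyl group there, the chloro member a chlorine atom. The left-hand side of each reaction holds two molecules. One is the alpha-oxoketene, in which C2 carries the carbonyl oxygen O1 and is joined to C6; C6 is doubly bonded to C4, and C4 is doubly bonded to O8. The other is the imine, the same molecule in both members, with a double bond between C5 and N10, a phenyl group on C5 and a trifluoromethyl group on N10. The right-hand side of each reaction holds one molecule, a six-membered ring. Its ring atoms, in sequence, are O1, C2, C6, C4, N10 and C5. The new bonds, the same in both members, are O1-C5 and C4-N10. No connection between two atoms is gone; what is gone are double bonds. O1-C2 drops to a single bond, C6-C4 drops to a single bond, and C5-N10 drops to a single bond, while C2-C6 rises to a double bond. The changed group sits on C2 on both sides: on a carbonyl carbon on the left, on a ring carbon on the right. C2 is itself an atom whose bonds change. It is next to O1, one end of the new bond O1-C5, and two bonds away from C4, one end of the new bond C4-N10.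

Both reaction energies are defined alike: the difference between the separate, relaxed molecules of the two sides, with the left-hand side subtracted; neither the level nor the medium changes: each number is a reaction energy at B3LYP-D3(BJ)/def2-SVP in the gas phase; two reaction energies within 1.0 kcal/mol of each other are too close to call; otherwise the more negative one is named as the lower; reactants and products keep the structures optimised at B3LYP-D3(BJ)/def2-SVP, where their harmonic frequencies are computed as well; the conditions behind a free energy are an ideal gas at 1 atm for each molecule, and 298.15 K; where two molecules become one, the free motion of two is traded for vibration in one, and the entropy so lost puts the reaction energy in free energy above the electronic one. The methyl member's reaction energy in electronic energy amounts to -32.5 kcal/mol, the chloro member's to -20.5 kcal/mol: the methyl member is lower in reaction energy by 12.0 kcal/mol. The methyl member has a reaction energy of -12.8 kcal/mol in free energy, the chloro member one of -1.4 kcal/mol: a difference of 11.4 kcal/mol, and the methyl member lies lower. Run the chloro member's reaction forwards and the methyl member's backwards, on paper: the energy of that exchange is the chloro member's reaction energy less the methyl member's. The shifts from electronic energy to free energy are +19.7 kcal/mol (the methyl member) and +19.1 kcal/mol (the chloro member); with its sign, the difference is +12.0 kcal/mol before and +11.4 kcal/mol after the change, 0.6 kcal/mol apart. The count for this class covers 40 pairs built from 35 reactions: the median shift of a reaction energy is 20.2 kcal/mol in size, the median change of a difference 0.4 kcal/mol; eight in ten differences change by 1.0 kcal/mol or less; 29 pairs can be ranked in electronic energy, and in free energy the ranking is unchanged in 26, reversed in none and lost, as too close, in 3; this pair was itself counted. On a further pair from this class, carry the difference in electronic energy over unchanged; eight times out of ten the difference in free energy lies within 1.0 kcal/mol of that; the lower member stays the lower in 26 of 29 pairs that can be ranked; for a single reaction energy the median shift is 20.2 kcal/mol, two times the difference's 0.4 kcal/mol or more; the 1.0 kcal/mol reflects how the differences scatter, not how accurate the harmonic treatment is. In this pair the difference changes by 0.6 kcal/mol, within the rule's 1.0 kcal/mol; in electronic energy as in free energy, the lower reaction energy belongs to the methyl member.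

How often such an estimate holds was counted on some computed cases of the class; for further cases it may hold less often.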